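`Cl[C:4]#[N+:1][N-:9]c1ccccc1.FC(F)C[C:5]#[CH:8]>>FC(F)C[c:5]1[n:9](-c2ccccc2)[n:1][c:4](Cl)[cH:8]1`

`Cl[C:4]#[N+:1][N-:9]c1ccccc1.c1coc(C[C:5]#[CH:8])n1>>Cl[c:4]1[n:1][n:9](-c2ccccc2)[c:5](Cc2ncco2)[cH:8]1`

The pair shown is made of two reactions of a single class: from left to right as drawn, a 1,3-dipolar cycloaddition of a nitrile imine to an alkyne each time.

The difluoromethyl member and the oxazol-2-yl member share one left-hand partner, the nitrile imine `Cl[C:4]#[N+:1][N-:9]c1ccccc1`: a chain of C4, N1 and N9, with chlorine on C4, a triple bond drawn between C4 and N1, a formal positive charge on N1, and a formal negative charge on N9, which also bears a phenyl ring. The other left-hand partner is in each case a terminal alkyne with a triple bond between C5 and C8: hydrogen stands on C8 and a methylene group on C5. The difluoromethyl member has `FC(F)C[C:5]#[CH:8]` in this role, the oxazol-2-yl member `c1coc(C[C:5]#[CH:8])n1`. Each right-hand side is a single neutral molecule, `FC(F)C[c:5]1[n:9](-c2ccccc2)[n:1][c:4](Cl)[cH:8]1` for the difluoromethyl member and `Cl[c:4]1[n:1][n:9](-c2ccccc2)[c:5](Cc2ncco2)[cH:8]1` for the oxazol-2-yl member, and it contains a five-membered ring of C5, N9, N1, C4 and C8. In both reactions, two bonds are new on the right-hand side: C4-C8 and N9-C5. C4-N1 and C8-C5, drawn triple on the left-hand side, stand as ring bonds on the right-hand side. The one changed group is the substituent on the methylene carbon: a difluoromethyl group in one member, an oxazol-2-yl group in the other. On both sides of each reaction, that methylene carbon lies between the group and C5. The group therefore sits not on an atom whose bonds change, but on a neighbour of one.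

Either member's reaction energy is a difference between the separate, relaxed molecules of the two sides: right-hand side less left-hand side; what is compared throughout is the electronic reaction energy in the gas phase; lower means further towards the negative; at 1.0 kcal/mol or less apart, two reaction energies are too close to call; at neither level is a structure relaxed again: reactants and products stand as optimised at B3LYP-D3(BJ)/def2-SVP.

Taken at M06-2X/def2-TZVP, the reaction energy is -111.6 kcal/mol in the difluoromethyl member's case and -113.3 kcal/mol in the oxazol-2-yl member's: the oxazol-2-yl member is lower in reaction energy by 1.7 kcal/mol.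

The reaction energies at ωB97M-V/def2-TZVP are -116.5 kcal/mol (the difluoromethyl member) and -118.3 kcal/mol (the oxazol-2-yl member); the difference comes to 1.8 kcal/mol, and the lower value belongs to the oxazol-2-yl member.

The difference, the oxazol-2-yl member's reaction energy less the difluoromethyl member's, is what a formal exchange would cost or give: the oxazol-2-yl member's reaction forwards together with the difluoromethyl member's backwards.

On going from M06-2X/def2-TZVP to ωB97M-V/def2-TZVP the reaction energy of the difluoromethyl member shifts by -4.9 kcal/mol, the one of the oxazol-2-yl member by -5.0 kcal/mol; with its sign, the difference is -1.7 kcal/mol before and -1.8 kcal/mol after the change, 0.1 kcal/mol apart.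

Within the class (114 counted pairs from 136 reactions), a pair's difference changes by a median of 0.3 kcal/mol, against 4.3 kcal/mol for a reaction energy alone, both as sizes; in eight pairs out of ten the change is 0.6 kcal/mol or less; a lower member is named at M06-2X/def2-TZVP in 89 pairs; at ωB97M-V/def2-TZVP that member stays lower in 85, gives way in none, and the call is too close in 4; this pair is part of that count.

Looking ahead to the next pair of this class, the difference at M06-2X/def2-TZVP is kept as the estimate at ωB97M-V/def2-TZVP, with 0.6 kcal/mol either way covering eight cases out of ten; the lower member stays the lower in 85 of 89 pairs that can be ranked; single reaction energies are shifted at least twice as much, 4.3 kcal/mol against 0.3 kcal/mol in the median; the counts compare one setting with the other and give no verdict on either level.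

The rule, applied to this pair, misses by 0.1 kcal/mol, within the 0.6 kcal/mol allowed; the oxazol-2-yl member stays the lower member, at M06-2X/def2-TZVP and at ωB97M-V/def2-TZVP.

How often such an estimate holds was counted on some computed cases of the class; for further cases it may hold less often.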